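`C[S:2]C(F)(F)F.C1CC1[C:3](=[O:4])[O:9][OH:6]`

Sulfur atom S2 of the sulfide `C[S:2]C(F)(F)F` bears a methyl group and a trifluoromethyl group. The second reactant is the peracid `C1CC1[C:3](=[O:4])[O:9][OH:6]`, in which a cyclopropyl group sits on the carbonyl carbon C3. Beside that group, C3 bears the carbonyl oxygen O4 and the peroxy oxygen O9. O9 is bonded to a second peroxy oxygen, O6, and O6 carries the hydrogen H6. The whole step is drawn as `C[S:2]C(F)(F)F.C1CC1[C:3](=[O:4])[O:9][OH:6]>>C[S@@:2](C(F)(F)F)=[O:6].C1CC1[C:3]([OH:4])=[O:9]`. The step drawn here, read from left to right, is an oxidation of a sulfide or thiophene at sulfur by a peracid.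

Two bonds form in this step, S2-O6 and H6-O4, and two break, O6-H6 and O6-O9. O6 thus gives up both of its bonds in the peracid and is bound to S2 alone on the right-hand side of the equation. H6 passes from O6 to O4, the oxygen that is drawn as the carbonyl oxygen of the peracid. At C3 the two oxygen atoms exchange roles: O9-C3 rises to a double bond, and C3-O4 drops to a single bond. The three-membered carbocycle of the cyclopropyl group stands apart from these changes, and none of its bonds is among those that form or break. The same is true of the methyl and trifluoromethyl groups on sulfur, which stay attached to S2 as drawn.

New in the sulfoxide `C[S@:2](=[O:6])C(F)(F)F` is the double bond from S2 to O6; S2 now bears three substituents, the methyl group, the trifluoromethyl group and O6, and is drawn with a defined configuration. New in the carboxylic acid `[O:9]=[C:3]([OH:4])C1CC1` is the hydroxyl group O4-H6, with O9 as its carbonyl oxygen.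

B3LYP-D3(BJ)/def2-SVP for energies, geometries and harmonic frequencies alike, ideal gases at 298.15 K and 1 atm each; in this class two molecules meet at the saddle point, and barriers count from the separated molecules. A Gibbs free energy of activation adds to the electronic barrier the changes in zero-point energy, thermal enthalpy and, times minus the temperature, entropy. A correction of +10.5 kcal/mol leads from 13.1 kcal/mol in electronic energy to 23.6 kcal/mol in free energy. Two molecules become one unit at the saddle point, so free motion turns into vibration: the entropy term alone comes to +11.1 kcal/mol. Over 69 counted reactions of the class: a median of +10.5 kcal/mol, +9.8 kcal/mol to +11.9 kcal/mol for four in five; here it lies inside that range. A margin of 1.4 kcal/mol around the electronic barrier plus 10.5 kcal/mol took in at least four in five of these reactions: keep it for a further reaction. 13.1 kcal/mol plus 10.5 kcal/mol makes 23.6 kcal/mol; computed: 23.6 kcal/mol; the gap, 0.0 kcal/mol, lies inside the margin.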